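I start with the reactant, `[H]/N=[C:4](\N)[CH2:1]/[CH:9]=[N+:5](/N)[N-:2]C`. C4 is an amidine carbon: it carries an imine nitrogen, an amino group and the methylene C1. C1 is joined to C9, and C9 is drawn with a double bond to N5. N5 bears a positive formal charge and an amino group. Its other neighbour is N2, which bears the negative formal charge and a methyl group.

Now the product, `[H]/N=[C:4](\N)[N:2](C)[N:5](N)[CH:9]=[CH2:1]`. C4 keeps its imine nitrogen and its amino group. It now sits on N2 and is no longer joined to C1. C1 has become the end of a vinyl group that hangs on N5 through C9. The formal charges are gone.

I list the changes. N2-C4 forms. C4-C1 breaks. C9-C1 rises to a double bond, and C9-N5 drops to a single bond. The whole amidine carbon moves from carbon to nitrogen.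

What is open? Where on the path does the transition state lie? How high is it? Do the forming and the breaking bond change one after the other, and in which order?

I need conventions. For the bonds, the charges are IAO charges and the bond orders are of Wiberg's kind, in the IAO basis. For the energies, unless something else is named, an energy here is an electronic energy at B3LYP-D3(BJ)/def2-SVP in the gas phase, and a barrier is counted from the minimum at the reactant end of the path.

I walk from the reactant end. The place to stop is the top of the profile, and the thing to look at there is C4 between its two partners. How long are its bonds to N2 and to C1 there? In the calculation, at 49% of the stretch of the path in which the bonds change the electronic energy at B3LYP-D3(BJ)/def2-SVP in the gas phase is 38.5 kcal/mol above the minimum at the reactant end of the path, with N2-C4 at 1.69 Å (bond order 0.67), C4-C1 at 1.72 Å (0.70).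

As for the location of the saddle point, the transition state lies at 48% of the stretch of the path in which the bonds change.

The height is next. The computed path has a barrier of 38.5 kcal/mol in electronic energy above the minimum at the reactant end of the path at B3LYP-D3(BJ)/def2-SVP in the gas phase. Single points on the same geometries give a barrier of 37.0 kcal/mol in electronic energy above the minimum at the reactant end of the path at ωB97M-V/def2-TZVP//B3LYP-D3(BJ)/def2-SVP in the gas phase.

I move on toward the product end. There I look at the same two contacts of C4 again, and at the energy that remains. The optimised path shows that at 99% of the stretch of the path in which the bonds change the electronic energy at B3LYP-D3(BJ)/def2-SVP in the gas phase is 8.4 kcal/mol above the minimum at the reactant end of the path, with N2-C4 at 1.45 Å (bond order 1.01), C4-C1 at 2.40 Å (0.05).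

One question is still open, the sequence of the two bond changes. I take each bond by its midpoint. For the forming bond, N2-C4 is half changed at 40% of the stretch of the path in which the bonds change. For the breaking bond, C4-C1 is half changed at 63% of that stretch. On the sequence itself, along the path N2-C4 changes before C4-C1.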